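Student: What does the barrier of this step come to in two kinds of calculation, how does the step stand among its like, and what do I allow for on a next one?

Tutor: Start with what the drawing puts at the reacting atoms: `C[O:5][C@@H:4](O)[CH2:1][O:6]N>>C[O:5][CH2:1][C@@H:4](O)[O:6]N`. In this step two carbon-oxygen bonds form and two carbon-oxygen bonds break; the steps of its class, steps that start from one molecule, taken from two public data sets and computed anew, all share this pattern of bonds between the same elements. For the class it counts which bonds change and which of them share an atom, nothing else in the molecule; no member has more than 9 non-hydrogen atoms.

The reactant is a short open chain with two neighbouring carbons at its centre. C4 is a stereocentre carrying one hydrogen, a hydroxyl group and O5, and O5 belongs to a methoxy group. C1, the carbon next to it, is a methylene carbon carrying two hydrogens and O6, and O6 carries an amino group on its nitrogen. At C4, the bond C4-O5 breaks and C4-O6 forms. At C1, the bond C1-O6 breaks and C1-O5 forms. All four changes belong to the same step, and at the saddle point the reacting atoms C1, C4, O5 and O6 form a ring of four atoms. The product has two new bonds: C1 now bears the methoxy group through O5, and C4 now bears O6 with its amino group, beside its hydroxyl group and its hydrogen.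

On geometries from B3LYP-D3(BJ)/def2-SVP throughout: electronic energies in the gas phase, with barriers from the minimum at the reactant end of the path. The barrier of this step: 81.1 kcal/mol at B3LYP-D3(BJ)/def2-SVP; 85.4 kcal/mol at ωB97M-V/def2-TZVP; the move, +4.3 kcal/mol. The 127 steps of its class computed alike show +3.4 kcal/mol in the median for that change, eight of ten between +0.9 kcal/mol and +5.3 kcal/mol: this step lies inside that span. What carries over to a next step computed alike is the barrier at B3LYP-D3(BJ)/def2-SVP plus the class's median, with an allowance of 2.5 kcal/mol, as an estimate of the barrier at ωB97M-V/def2-TZVP: eight of ten or more of the counted steps lay inside. This step's own barriers, 81.1 kcal/mol at B3LYP-D3(BJ)/def2-SVP and 85.4 kcal/mol at ωB97M-V/def2-TZVP, differ by 4.3 kcal/mol; the class's median added gives a sum of 84.5 kcal/mol, 0.9 kcal/mol away: within the allowance. The 127 steps counted include this step.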